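Let us look at the groups on the reacting atoms in `C/[N:9]=[C:2](\c1ccccc1F)[O:8][c:1]1ccccc1>>C[N:9]([C:2](c1ccccc1F)=[O:8])[c:1]1ccccc1`. On the left, C2 bears the fluorophenyl ring and is bonded to both O8 and N9, N9 bears a methyl group, and O8 bears the phenyl ring through C1. On the right, that same phenyl ring sits on N9, which keeps its methyl group, and O8 is the carbonyl oxygen on C2. So C1-N9 forms and C1-O8 breaks, while O8-C2 rises to a double bond and C2-N9 drops to a single bond.

The step drawn here, read from left to right, is a Chapman rearrangement.

The forecaster pictured the nitrogen lone pair attacking C1 and the ring taking up negative charge there. It reasoned that nothing on the phenyl ring would help with that charge. The forecaster judged that the methyl group on N9 would matter only a little. It thought the fluorophenyl group would make N9 a somewhat weaker nucleophile. For the overall step, the product should lie below the reactant. It argued that a tertiary amide should be much more stable than the imidate. The forecaster reasoned that the aryl group should also trade a weak aryl-oxygen bond for a stronger aryl-nitrogen bond, but this extra argument is mistaken, as aryl-oxygen bonds are generally at least as strong as comparable aryl-nitrogen bonds.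

Now we want a number on the board, so we fix what that number counts. Unless something else is named, an energy here is an electronic energy at ωB97M-V/def2-TZVP on geometries from B3LYP-D3(BJ)/def2-SVP in the gas phase, and a barrier is counted from the reactant at its lowest located minimum.

We begin with the height of the climb. The blind forecast of 40.0 kcal/mol for the barrier in electronic energy above the reactant at its lowest located minimum at ωB97M-V/def2-TZVP//B3LYP-D3(BJ)/def2-SVP in the gas phase lies 1.4 kcal/mol under the calculated value and counts as a hit. The calculation places the saddle point at a barrier in electronic energy above the reactant at its lowest located minimum at ωB97M-V/def2-TZVP//B3LYP-D3(BJ)/def2-SVP in the gas phase that comes to 41.4 kcal/mol.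

From where do we count? One molecule goes in here, and one comes out. A second starting point gives a barrier in electronic energy above the minimum at the reactant end of the path at ωB97M-V/def2-TZVP//B3LYP-D3(BJ)/def2-SVP in the gas phase that comes to 41.4 kcal/mol.

Next we keep the geometries and change the method. The barrier in electronic energy above the reactant at its lowest located minimum in the gas phase, always with the saddle point and the minima on both sides as optimised at B3LYP-D3(BJ)/def2-SVP, comes to 40.2 kcal/mol at B3LYP-D3(BJ)/def2-SVP, 43.6 kcal/mol at M06-2X/6-311+G(d,p), 44.1 kcal/mol at M06-2X/def2-TZVP and 41.4 kcal/mol at ωB97M-V/def2-TZVP. Let us set two of these against the number from the geometry's own method. Going from B3LYP-D3(BJ)/def2-SVP to M06-2X/6-311+G(d,p)//B3LYP-D3(BJ)/def2-SVP, in electronic energy in the gas phase, raises the barrier, counted from the reactant at its lowest located minimum, by 3.5 kcal/mol. Likewise, going from B3LYP-D3(BJ)/def2-SVP to M06-2X/def2-TZVP//B3LYP-D3(BJ)/def2-SVP, in electronic energy in the gas phase, raises the barrier, counted from the reactant at its lowest located minimum, by 3.9 kcal/mol.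

Last, we surround the molecule with a continuum. Going from the gas phase to the SMD (solvation model based on density) continuum model of acetonitrile at B3LYP-D3(BJ)/def2-SVP, in electronic energy, lowers the barrier, counted from the reactant at its lowest located minimum, by 1.6 kcal/mol. Turning to the other solvent, going from the gas phase to the SMD (solvation model based on density) continuum model of toluene at B3LYP-D3(BJ)/def2-SVP, in electronic energy, lowers the barrier, counted from the reactant at its lowest located minimum, by 1.3 kcal/mol. With the second continuum model, going from the gas phase to a conductor-like polarizable continuum model of toluene at B3LYP-D3(BJ)/def2-SVP, in electronic energy, moves the barrier, counted from the reactant at its lowest located minimum, by 0.6 kcal/mol, which counts as about the same.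

That leaves the place where the step leads. The path shows a -18.2 kcal/mol reaction energy in electronic energy between the minima at the two ends of the path at B3LYP-D3(BJ)/def2-SVP in the gas phase. It also shows a -17.0 kcal/mol reaction energy in electronic energy between the minima at the two ends of the path at ωB97M-V/def2-TZVP//B3LYP-D3(BJ)/def2-SVP in the gas phase. The calculation adds a -19.9 kcal/mol reaction energy in electronic energy between the separate, relaxed molecules of the two sides at ωB97M-V/def2-TZVP//B3LYP-D3(BJ)/def2-SVP in the gas phase. The blind forecast of -17.0 kcal/mol for the reaction energy in electronic energy between the separate, relaxed molecules of the two sides at ωB97M-V/def2-TZVP//B3LYP-D3(BJ)/def2-SVP in the gas phase lies 2.9 kcal/mol over the calculated value.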